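Two bonds have to be made in `CO[C:4](=[CH2:6])[C:2](OC)=[CH2:8].CC[CH:7]=[S:1]>>CC[C@H:7]1[CH2:6][C:4](OC)=[C:2](OC)[CH2:8][S:1]1`: C6-C7 and C8-S1. The drawing also rearranges what is already there: C4-C2 rises to a double bond, C6-C4 drops to a single bond, C2-C8 drops to a single bond, and C7-S1 drops to a single bond.

What has to be known about the partners? The diene `CO[C:4](=[CH2:6])[C:2](OC)=[CH2:8]` carries one methoxy group on C4 and another on C2, and its two methylene ends are C6 and C8. The dienophile `CC[CH:7]=[S:1]` has C7, which bears the ethyl group, doubly bonded to S1. C6 joins C7, C8 joins S1, and a ring of six atoms closes.

The list of bonds alone leaves something open, for the same bonds can be made along two paths. These go by the names exo and endo, and the reference group for those names is the ethyl group. The exo path is drawn as ending in `CC[C@H:7]1[CH2:6][C:4](OC)=[C:2](OC)[CH2:8][S:1]1`, the endo path in `CC[C@@H:7]1[CH2:6][C:4](OC)=[C:2](OC)[CH2:8][S:1]1`, but these are mirror images and each path gives both, so the configuration drawn at C7 is arbitrary.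

A sceptic wants three things settled before saying anything of either path. How high does each transition state stand? Do the two products differ in energy? And what, at the transition states, tells the two paths apart? The drawings answer only the second of these, since enantiomers are equal in energy, and each of the others needs a number from the calculation.

Each path runs through a transition state in which the reacting atoms form a ring of six atoms, and the heights of those two points are what to ask for. Any such height needs its terms stated: the level is ωB97M-V/def2-TZVP//B3LYP-D3(BJ)/def2-SVP in the gas phase, the energies are given in electronic energy and a barrier is counted from the separated molecules, unless something else is named. With that in place, how do the two barriers compare? Going from the endo path to the exo path raises the barrier in electronic energy above the separated molecules at ωB97M-V/def2-TZVP//B3LYP-D3(BJ)/def2-SVP in the gas phase by 1.1 kcal/mol, from 13.6 kcal/mol to 14.7 kcal/mol. Does one name carry the verdict from those two numbers? The endo path is favoured over the exo path, of the paths computed.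

Next, the products of the two paths: the reaction energy in electronic energy between the separate, relaxed molecules of the two sides at ωB97M-V/def2-TZVP//B3LYP-D3(BJ)/def2-SVP in the gas phase on the endo path, -33.0 kcal/mol, and that on the exo path, -33.0 kcal/mol, are about the same.

That leaves the transition states themselves. Any word on how far the bonds have come needs its terms stated too: charges are IAO charges and bond orders are Wiberg bond orders in the IAO basis, at B3LYP-D3(BJ)/def2-SVP. Where along the path does each transition state stand? The transition state is early in both paths. What of the new bonds and the reacting atoms, path against path? The two paths are about the same in the C6-C7 distance, the C8-S1 distance, the charge on C6, the charge on C8, the charge on C7 and the charge on S1, all at the transition state. At the endo transition state, which of the two new bonds has come further? At the endo transition state, C8-S1 is less advanced than C6-C7.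

One check remains: does the gap hang on the method used for the energies? The barrier in electronic energy above the separated molecules at B3LYP-D3(BJ)/def2-SVP in the gas phase on the exo path, 7.7 kcal/mol, is higher than that on the endo path, 6.3 kcal/mol.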